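`O=c1o[cH:3][cH:1][cH:9][cH:4]1.O=[N+]([O-])/[CH:7]=[CH:8]/C(F)(F)F`

C4-C7 and C3-C8 are the two bonds to make, with none to break, in `O=c1o[cH:3][cH:1][cH:9][cH:4]1.O=[N+]([O-])/[CH:7]=[CH:8]/C(F)(F)F>>O=C1O[C@@H:3]2[CH:1]=[CH:9][C@H:4]1[C@@H:7]([N+](=O)[O-])[C@@H:8]2C(F)(F)F`.

The step drawn here, read from left to right, is a Diels-Alder reaction of a 2-pyrone with an alkene.

Left side, the pyrone `O=c1[cH:4][cH:9][cH:1][cH:3]o1`: a six-membered ring of five carbons and one oxygen, with a carbonyl group at the ring carbon next to that oxygen. Going round from the oxygen on its other side, the ring runs C3, C1, C9, C4, and C4 closes back onto the carbonyl carbon. Each of these four carbons carries one hydrogen. The alkene `O=[N+]([O-])/[CH:7]=[CH:8]/C(F)(F)F` has two carbons: C7 bears the nitro group and one hydrogen, C8 bears the trifluoromethyl group and one hydrogen, and the two groups stand trans across C7-C8.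

Right side, one molecule, `O=C1O[C@@H:3]2[CH:1]=[CH:9][C@H:4]1[C@@H:7]([N+](=O)[O-])[C@@H:8]2C(F)(F)F`, a bridged bicycle. C3 and C4 are its bridgeheads, and three two-atom bridges link them: the ring oxygen with the carbonyl carbon, C1 with C9, and C8 with C7. C7-C8 drops to a single bond. C1-C3 drops to a single bond. C4-C9 drops to a single bond. C9-C1 rises to a double bond, the one carbon-carbon double bond of the product. C4, bonded to the carbonyl carbon, is joined to the nitro-bearing C7; C3, bonded to the ring oxygen, is joined to the trifluoromethyl-bearing C8. C3, C4, C7 and C8 each have four different neighbours and a drawn configuration in the product.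

Reaction energies are differences between the separate, relaxed molecules of the two sides; electronic energies in the gas phase are used throughout; one set of geometries, optimised at B3LYP-D3(BJ)/def2-SVP, serves both levels.

This step's reaction energy reads -30.5 kcal/mol at B3LYP-D3(BJ)/def2-SVP and -21.5 kcal/mol at B3LYP-D3(BJ)/def2-TZVP: a shift of +9.0 kcal/mol.

Over 317 counted steps of this class, the same change of level shifts the reaction energy by +7.0 kcal/mol in the median, by +6.2 kcal/mol to +8.4 kcal/mol in eight of ten; this step, one of those counted, lies over that span.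

Given a further step of the class, the class's rule gives its reaction energy at B3LYP-D3(BJ)/def2-TZVP as the one at B3LYP-D3(BJ)/def2-SVP plus 7.0 kcal/mol, give or take 1.4 kcal/mol, that span's farthest reach from its median; the margin is on the shift between the two levels alone, not on how accurate either level is.

Applied to this step, the rule turns -30.5 kcal/mol into -23.5 kcal/mol (plus 7.0 kcal/mol); at B3LYP-D3(BJ)/def2-TZVP the calculation gives -21.5 kcal/mol, a gap of 2.0 kcal/mol, outside the margin. B3LYP-D3(BJ)/def2-TZVP puts this step's reaction energy too high: on the same geometries ωB97M-V/def2-TZVP gives -34.2 kcal/mol.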